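`COC(OC)[C:2]1=[CH:6][CH:8]=[CH:5][S:9][C:4]1(C)C`

Which bonds have to be made and broken among S9, C4, C2, C6, C8 and C5 in `COC(OC)[C:2]1=[CH:6][CH:8]=[CH:5][S:9][C:4]1(C)C>>COC(OC)[C:2](/[CH:6]=[CH:8]\[CH:5]=[S:9])=[C:4](C)C`?

As drawn, from left to right, this step is a six-electron ring opening of a 2H-thiopyran, in which the bond from sulfur to the saturated ring carbon breaks, to an open-chain thiocarbonyl compound with a cis middle double bond.

What sits at these atoms in the reactant? The six-membered ring runs through C2, C6, C8, C5, S9 and C4, and C4 is joined back to C2. C2-C6 and C8-C5 are its double bonds. C4 is the saturated ring carbon and carries two methyl groups. C2 carries the dimethoxymethyl group, a carbon with one hydrogen and two methoxy groups. C6, C8 and C5 bear one hydrogen each. S9 has two ring neighbours, C5 and C4.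

Which bonds change between these atoms? S9-C4 breaks. C2-C6 drops to a single bond. C8-C5 drops to a single bond. C4-C2 rises to a double bond. S9-C5 rises to a double bond. C6-C8 rises to a double bond.

What is new in the product? It is an open chain: S9 is a terminal sulfur doubly bonded to C5, and C4 bears its two methyl groups on a new double bond to C2.

In this class one molecule passes through the saddle point; its barriers here are measured from the reactant at its lowest located minimum, at B3LYP-D3(BJ)/def2-SVP, gas phase, on that level's own geometries and harmonic frequencies. Vibrations keep half a quantum each even at absolute zero: the zero-point energy; its change on the way to the saddle point goes into the barrier. With zero-point energy the barrier of this step reads 22.4 kcal/mol, in electronic energy 24.2 kcal/mol: they differ by the correction, -1.8 kcal/mol. Over 53 counted steps of the class: a median correction of -1.4 kcal/mol, -1.5 kcal/mol to -1.2 kcal/mol for four in five; this step's correction lies under that range. For a further step of the class: its electronic barrier less 1.4 kcal/mol, margin 0.2 kcal/mol: enough in at least four of five counted steps. Applied here the rule yields 22.8 kcal/mol, the calculation 22.4 kcal/mol; that leaves 0.4 kcal/mol, which is outside the margin. With the geometries unchanged, a better level, ωB97M-V/def2-TZVP, gives this step an electronic barrier of 32.4 kcal/mol.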